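As drawn in `CC(=O)[N-:6][N+:7](C)=[CH2:1].C[CH:4]=[CH2:9]>>CC(=O)[N:6]1[N:7](C)[CH2:1][CH2:9][C@@H:4]1C`, an acetyl group sits on the anionic nitrogen N6 and a methyl group on the cationic nitrogen N7, whose other carbon neighbour is the unsubstituted methylene end C1. The step drawn here, read from left to right, is a 1,3-dipolar cycloaddition of an azomethine imine to an alkene. The dipole `[CH2:1]=[N+:7](C)[N-:6]C(C)=O` carries a double bond between C1 and N7, and has N6 at its other end. The alkene is propene, `[CH2:9]=[CH:4]C`: C9 is a methylene end bearing two hydrogens, and C4 bears one hydrogen and a methyl group. Two new bonds join the two molecules: C1-C9 forms between the two methylene carbons, and N6-C4 forms between the acylated nitrogen and the methyl-bearing alkene carbon. C1-N7 drops to a single bond, and C9-C4 drops to a single bond. The product `CC(=O)[N:6]1[C@@H:4](C)[CH2:9][CH2:1][N:7]1C` is a neutral five-membered ring of N6, N7, C1, C9 and C4, with neither formal charge left on nitrogen. C4, now a stereocentre, bears the methyl group and one hydrogen. Geometries from B3LYP-D3(BJ)/def2-SVP; on them electronic energies in the gas phase, barriers from the separated molecules. The transition state computed for this step is the endo one; the exo one lies lower in energy. Between B3LYP-D3(BJ)/def2-SVP and B3LYP-D3(BJ)/def2-TZVP this step's barrier moves by +3.7 kcal/mol: from 7.0 kcal/mol to 10.7 kcal/mol. Eight of ten of the 97 steps of its class computed alike show a move between +3.5 kcal/mol and +5.0 kcal/mol, with a median of +4.2 kcal/mol: this step lies inside that span. What to allow for on a next step of this class computed alike: 0.8 kcal/mol around the barrier at B3LYP-D3(BJ)/def2-SVP with the class's median added, as in eight of ten or more of these steps. This step itself: 7.0 kcal/mol at B3LYP-D3(BJ)/def2-SVP against 10.7 kcal/mol at B3LYP-D3(BJ)/def2-TZVP, 3.7 kcal/mol apart; with the median added 11.2 kcal/mol, 0.5 kcal/mol apart: within the allowance. This step is one of the 97 steps counted.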